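The forecaster could see the two drawn molecules, the list of bonds that change, the level of theory and the medium; no length, no energy and no bond order from the calculation was available to it. What the drawings show is the following. The whole step is `[CH2:8]=[O+:5][O-:7].O=[N+]([O-])/[CH:1]=[CH:3]/C1CC1>>O=[N+]([O-])[C@@H:1]1[CH2:8][O:5][O:7][C@H:3]1C1CC1`. As to names, partner A is `[CH2:8]=[O+:5][O-:7]`, which bears O5, O7 and C8, and partner B is `O=[N+]([O-])/[CH:1]=[CH:3]/C1CC1`, which bears C1 and C3. Partner A is a chain of three heavy atoms, a methylene carbon C8 joined to O5, which is drawn with a positive formal charge, and then O7, which is drawn with a negative one. Partner B is an alkene whose carbon C1 bears the nitro group and whose carbon C3 bears the cyclopropyl ring. In the product `O=[N+]([O-])[C@@H:1]1[CH2:8][O:5][O:7][C@H:3]1C1CC1` a five-membered ring contains the two oxygen atoms side by side. To get there, C8-C1 forms and O7-C3 forms. C8-O5 drops to a single bond and C1-C3 drops to a single bond. The transition state that was located has the exo shape.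

From these drawings the forecaster reasoned toward the two lengths. It reasoned that the nitro group pulls electron density out of the alkene, so that C3 should be the electrophilic end of the double bond. The cyclopropyl group was thought to support some positive character at C3. The forecaster argued that O7, as the bearer of the negative charge of partner A, would engage C3 most strongly. The bond from C8 to the nitro-bearing carbon was expected to be still long at the saddle point. The oxygen-carbon contact should therefore be clearly the shorter of the two.

For the height of the barrier the forecaster reasoned from the reactivity of partner A. It thought that this molecule would be a very reactive three-atom component with closely spaced frontier orbitals. The alkene was expected to suit the high occupied orbital of partner A. The barrier should therefore be positive but low. With such a low barrier, the forecaster inferred that both new bonds would remain long, that the ring would be unclosed and that the transition state would be early.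

Now the geometry of the optimised saddle point, beginning with the carbon-carbon contact. The optimised structure has C8-C1 measuring 2.51 Å at the transition state, against C8-C1 measuring 1.54 Å at the product end of the path. The blind forecast of 2.40 Å for C8-C1 at the transition state was 0.11 Å too short, which counts as a hit. The oxygen-carbon contact is the next to ask about. Here the saddle point shows O7-C3 measuring 2.32 Å, and the closed ring has O7-C3 measuring 1.43 Å at the product end of the path. On this second length, the blind forecast of 2.05 Å for O7-C3 at the transition state was 0.27 Å too short.

Lengths alone do not say how much bonding has developed, and bond orders are the measure used for that; the bond orders are of Wiberg's kind, in the IAO basis and the charges are IAO charges, at B3LYP-D3(BJ)/def2-SVP. For the two new bonds, the bond order of C8-C1 at the transition state, 0.18, and that of O7-C3, 0.20, are about the same. The bonds that give up multiple character are C8-O5 and C1-C3, and the analysis finds C8-O5 with a bond order of 1.47 at the transition state and C1-C3 with a bond order of 1.56. The progress of the new bonds is given as a percentage: the two forming bonds have made 19% of their change in bond order on average. The evenness of all four changes is expressed by a synchronicity of 0.96 at the transition state. Concerning the position of the saddle point on the path, the blind forecast that the transition state would be early holds: this is an early transition state.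

The energy comes last and needs a convention: unless something else is named, an energy here is an electronic energy at B3LYP-D3(BJ)/def2-TZVP on geometries from B3LYP-D3(BJ)/def2-SVP in the gas phase, and a barrier is counted from the separated molecules. At the geometry level the height can be split into the cost of deforming each partner and the interaction between them: the 2.7 kcal/mol of electronic energy to distort partner A, the 3.3 kcal/mol of electronic energy to distort partner B and the electronic interaction energy of -14.5 kcal/mol between them add up to the barrier of -8.5 kcal/mol in electronic energy above the separated molecules at B3LYP-D3(BJ)/def2-SVP in the gas phase. The whole step ends at a reaction energy of -56.5 kcal/mol in electronic energy between the separate, relaxed molecules of the two sides at B3LYP-D3(BJ)/def2-TZVP//B3LYP-D3(BJ)/def2-SVP in the gas phase. With the triple-zeta energies, the saddle point has a barrier of -4.5 kcal/mol in electronic energy above the separated molecules at B3LYP-D3(BJ)/def2-TZVP//B3LYP-D3(BJ)/def2-SVP in the gas phase. The blind forecast of 4.0 kcal/mol for the barrier in electronic energy above the separated molecules at B3LYP-D3(BJ)/def2-TZVP//B3LYP-D3(BJ)/def2-SVP in the gas phase was 8.5 kcal/mol too high. With the geometries unchanged, a better level, ωB97M-V/def2-TZVP, gives this step a reaction energy of -68.9 kcal/mol.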